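Notes to self on one saddle point and its many barriers. Drawn reaction: `C/[N+:3]([CH2-:4])=[CH:2]/C.C1COC(C[C:1]#[CH:5])O1>>C[N:3]1[CH2:4][C:1](CC2OCCO2)=[CH:5][C@@H:2]1C`. N3 carries a methyl group and the formal plus. C4 is a bare methylene end with the formal minus. C2 carries a methyl group and one hydrogen. On the other partner, C5 is the terminal alkyne carbon with its hydrogen, and C1 carries a methylene link. Behind that link stands a five-membered ring with two oxygens. C2-C5 and C4-C1 form, and the new ring closes through N3.

As drawn, from left to right, this step is a 1,3-dipolar cycloaddition of an azomethine ylide to an alkyne.

The forecaster reasoned that an ylide lacking any withdrawing group should be strongly nucleophilic. It reasoned that the reactive end at C4 should push the barrier down. Against that, it expected an unpolarised alkyne to offer scant electrostatic help. It also expected some cost from the methyl group on C2 and the chain on C1. For the reaction energy, the forecaster reasoned that the ylide should be a high-energy species. It expected the trade of the weak ylide pi system and one alkyne pi bond for two new sigma bonds to run downhill.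

Now the convention for these notes: the level is ωB97M-V/def2-TZVP//B3LYP-D3(BJ)/def2-SVP in the gas phase, the energies are given in electronic energy and a barrier is counted from the separated molecules, unless something else is named. The calculation gives a barrier of 2.9 kcal/mol above the separated molecules, in electronic energy at ωB97M-V/def2-TZVP//B3LYP-D3(BJ)/def2-SVP in the gas phase. The blind forecast of 12.0 kcal/mol for the barrier in electronic energy above the separated molecules at ωB97M-V/def2-TZVP//B3LYP-D3(BJ)/def2-SVP in the gas phase was 9.1 kcal/mol too high.

Next, the kinds of energy, one rung at a time. The zero-point rung stands at a barrier of 4.5 kcal/mol above the separated molecules, in electronic energy with zero-point energy at ωB97M-V/def2-TZVP//B3LYP-D3(BJ)/def2-SVP in the gas phase. Enthalpy comes in with a barrier of 3.9 kcal/mol above the separated molecules, in enthalpy at ωB97M-V/def2-TZVP//B3LYP-D3(BJ)/def2-SVP in the gas phase. The free-energy rung has a barrier of 16.6 kcal/mol above the separated molecules, in free energy (harmonic, 1 atm) at ωB97M-V/def2-TZVP//B3LYP-D3(BJ)/def2-SVP in the gas phase. The low-mode treatment after Grimme gives each vibration an entropy between that of a harmonic oscillator and that of a free rotor, closer to the rotor the softer the vibration, while zero-point energy and enthalpy stay harmonic. That treatment brings a barrier of 17.6 kcal/mol above the separated molecules, in free energy (low modes after Grimme, 1 atm) at ωB97M-V/def2-TZVP//B3LYP-D3(BJ)/def2-SVP in the gas phase. Switching the standard state, the harmonic route has a barrier of 14.7 kcal/mol above the separated molecules, in free energy (harmonic, 1 M) at ωB97M-V/def2-TZVP//B3LYP-D3(BJ)/def2-SVP in the gas phase. The low-mode route there has a barrier of 15.8 kcal/mol above the separated molecules, in free energy (low modes after Grimme, 1 M) at ωB97M-V/def2-TZVP//B3LYP-D3(BJ)/def2-SVP in the gas phase.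

So far the zero has been the separated molecules. The two partners also form a complex at the reactant end of the path. Counting from that complex, the calculation finds a barrier of 8.3 kcal/mol above the complex of the two partners, in electronic energy at ωB97M-V/def2-TZVP//B3LYP-D3(BJ)/def2-SVP in the gas phase. The free-energy counterpart from the same start is a barrier of 11.8 kcal/mol above the complex of the two partners, in free energy (harmonic, 1 M) at ωB97M-V/def2-TZVP//B3LYP-D3(BJ)/def2-SVP in the gas phase. The gap between the two zeros is a question of its own. Counted from the complex of the two partners the barrier in electronic energy at B3LYP-D3(BJ)/def2-SVP in the gas phase is 7.8 kcal/mol higher than counted from the separated molecules. Keep basis-set superposition in mind: with a double-zeta basis, partners that sit close use each other's basis functions, so the complex and the saddle point both come out a few kcal/mol too low relative to the separated molecules.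

Now where the step leads. The step delivers a -86.6 kcal/mol reaction energy between the separate, relaxed molecules of the two sides, in electronic energy at ωB97M-V/def2-TZVP//B3LYP-D3(BJ)/def2-SVP in the gas phase. The blind forecast of -66.0 kcal/mol for the reaction energy in electronic energy between the separate, relaxed molecules of the two sides at ωB97M-V/def2-TZVP//B3LYP-D3(BJ)/def2-SVP in the gas phase was 20.6 kcal/mol too high. The path itself spans a -79.6 kcal/mol reaction energy between the minima at the two ends of the path, in electronic energy at ωB97M-V/def2-TZVP//B3LYP-D3(BJ)/def2-SVP in the gas phase. The geometry method has a -75.5 kcal/mol reaction energy between the minima at the two ends of the path, in electronic energy at B3LYP-D3(BJ)/def2-SVP in the gas phase.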